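Notes to self on a pair that differs in one group. Reading the drawings: the hydroxy member is `O[C@@:5]12C[O:4][C@@H:2]1C2>>O[C@@H:5]1C[O+:4]=[C-:2]C1` and the ethynyl member is `C#C[C@@:5]12C[O:4][C@@H:2]1C2>>C#C[C@@H:5]1C[O+:4]=[C-:2]C1`. Both reactants are bicyclic, a three-membered carbon ring sharing the C5-C2 bond with a four-membered ring that holds O4. C2 carries H2 and is bonded to O4. C5 carries the group that varies, a hydroxy group in one member and an ethynyl group in the other. The change therefore sits directly on a reacting atom, the one that receives H2 and gives up its bond to C2.

Between reactant and product, C5-H2 forms, C2-H2 breaks and C5-C2 breaks. The product is a five-membered ring in which C2 is drawn with a formal negative charge, doubly bonded to a formally positive O4. The reacting atoms C5, C2 and H2 make a three-membered ring at the saddle point.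

Questions to keep open: how high is the barrier in each member? Where does H2 sit between C5 and C2? What charge do C5, H2 and C2 carry at the saddle point, and which of these goes with the barrier?

Convention for the energies: unless something else is named, an energy here is an electronic energy at ωB97X-D3/def2-TZVP in the gas phase, and a barrier is counted from the reactant as the data set optimised it. The energies at ωB97X-D3/def2-TZVP are those of the data set of Grambow, Pattanaik and Green; the set checked for each saddle point that the motion of the imaginary mode fits the bonds that change and reports no path followed down from any of them; bond orders, charges and any energy named at B3LYP-D3(BJ)/def2-SVP are ours, on the data set's geometries.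

The calculation gives the effect of the swap directly: from the hydroxy member to the ethynyl member the barrier in electronic energy at ωB97X-D3/def2-TZVP in the gas phase (above the reactant as the data set optimised it) goes up by 3.6 kcal/mol, from 57.3 kcal/mol to 60.9 kcal/mol.

Now the two saddle points. The group stands on C5. The bond to ask about next is C5-H2, set against C2-H2. The calculation gives that C5-H2 at the transition state of the hydroxy member, 1.33 Å, is shorter than C2-H2, 1.37 Å. For the other member, C5-H2 at the transition state of the ethynyl member, 1.32 Å, is shorter than C2-H2, 1.38 Å. Setting the members side by side, the two members are about the same in the C5-H2 distance, the C2-H2 distance and the C5-C2 distance, all at the transition state. On position, the transition state is central in both members.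

Charges next, and what the word means in these notes: charges are IAO charges and bond orders are Wiberg bond orders in the IAO basis, at B3LYP-D3(BJ)/def2-SVP on the data set's geometries. On the substituted carbon the calculation finds that the charge on C5 at the transition state of the hydroxy member, 0.19 e, is more positive than that at the transition state of the ethynyl member, -0.03 e. For the hydrogen in the three-membered ring, the charge on H2 at the transition state of the hydroxy member, 0.14 e, is more negative than that at the transition state of the ethynyl member, 0.17 e. For the carbon next to O4, the charge on C2 at the transition state of the hydroxy member, -0.05 e, is more negative than that at the transition state of the ethynyl member, -0.01 e.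

For the product side the calculation finds that the reaction energy in electronic energy at ωB97X-D3/def2-TZVP in the gas phase (between the two sides as the data set optimised them) for the hydroxy member, 6.9 kcal/mol, is lower than that for the ethynyl member, 9.9 kcal/mol.

Which charge goes with the barrier in this pair?

In this pair the lower barrier in electronic energy at ωB97X-D3/def2-TZVP in the gas phase goes with the more negative charge on C2 at the transition state.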